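`C=[C:4]([C:8](=O)O)/[C:3](O)=[CH:2]\O`

I start with what the drawing gives me. C4 carries the carboxylic acid carbon C8 and a methylene end, and it is joined to C3. C3 carries a hydroxyl group. C2 carries a second hydroxyl group and a hydrogen, and a double bond joins it to C3. The reaction as drawn is `C=[C:4]([C:8](=O)O)/[C:3](O)=[CH:2]\O>>C=[C:4]=[C:3](O)[CH:2](O)[C:8](=O)O`. On the right-hand side the acid group stands on C2, and C4 has become the middle carbon of an allene. So C8-C2 forms and C8-C4 breaks, which moves the acid group from C4 to C2 across C3. C3-C4 rises to a double bond, and C3-C2 drops to a single bond. The hydroxyl groups on C3 and C2 stay where they are, and no hydrogen moves. The calculation has C8, C4, C3 and C2 in a ring of four atoms at the transition state.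

The numbers along the way need a common footing. Energies are given in electronic energy at B3LYP-D3(BJ)/def2-SVP in the gas phase, unless something else is named, and a barrier is counted from the minimum at the reactant end of the path. Also, by bond order is meant the Wiberg bond order in the IAO basis.

Keep an eye on C8 and its bonds to C2 and C4. 26% into the stretch of the path in which the bonds change, the electronic energy at B3LYP-D3(BJ)/def2-SVP in the gas phase stands at 56.9 kcal/mol above the minimum at the reactant end of the path; C8-C2 is 2.28 Å long (bond order 0.12), C8-C4 is 1.53 Å long (0.92).

How high is the top of this climb? The climb comes out as an 80.7 kcal/mol barrier in electronic energy above the minimum at the reactant end of the path at B3LYP-D3(BJ)/def2-SVP in the gas phase, beside a 76.2 kcal/mol barrier in electronic energy above the minimum at the reactant end of the path at ωB97M-V/def2-TZVP//B3LYP-D3(BJ)/def2-SVP in the gas phase.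

Where on the way does the transition state lie? The transition state comes at 59% of the stretch of the path in which the bonds change. How far have the bond changes come there? Judged by how far the bond changes have come at the transition state, 50% on average (under 40% early, over 60% late), the transition state is central; the per cent of the stretch says where it lies on the way, which is another measure.

At the transition state, which of C8-C2 and C8-C4 has come further? C8-C2 is further along than C8-C4 at the transition state. Do the two bonds change together or one after the other? Along the path C8-C4 lags behind C8-C2. C8-C2 is half changed at 46% of the stretch of the path in which the bonds change, and C8-C4 is half changed at 74% of that stretch. The path has a single stage.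

Back to C8: look at its bonds to C2 and C4 once more. 100% into the stretch of the path in which the bonds change, the electronic energy at B3LYP-D3(BJ)/def2-SVP in the gas phase stands at 47.3 kcal/mol above the minimum at the reactant end of the path; C8-C2 is 1.55 Å long (bond order 0.90), C8-C4 is 2.25 Å long (0.07). The point at 100% of that stretch is not the path's end: its energy stands 25.3 kcal/mol above the minimum at the product end of the path. For the whole step the calculation gives a 22.0 kcal/mol reaction energy in electronic energy between the minima at the two ends of the path at B3LYP-D3(BJ)/def2-SVP in the gas phase.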